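`C[C:8](=[O:2])[CH:10]=[C:5]=[O:1].C[Si](C)(C)[C:6]#[CH:4]`

Take two structures and change one thing: the group on C8. In `C[C:8](=[O:2])[CH:10]=[C:5]=[O:1]` that group is methyl, and in `O=C=CC(=O)C(F)(F)F` it is trifluoromethyl. Each of them meets the same partner, `[CH:4]#[C:6][Si](C)(C)C`, and each ends as a six-membered ring, `Cc1cc(=O)c([Si](C)(C)C)co1` in one case and `C[Si](C)(C)c1coc(C(F)(F)F)cc1=O` in the other.

Where does the change sit relative to the reacting atoms? You can read that straight off the drawing. Two bonds form, O2-C4 and C5-C6. C8 forms neither of them. It is bonded directly to O2, one end of O2-C4, and you reach C5 from C8 through C10. The group therefore stands next to an atom that gains a bond, with a further atom between it and C5.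

What is open, then? Does the swap on C8 touch the barrier at all, and in which direction? What happens to each new bond at the transition state? Does the end point of the step move?

Start with the energies. Unless something else is named, an energy here is an electronic energy at ωB97M-V/def2-TZVP on geometries from B3LYP-D3(BJ)/def2-SVP in the gas phase, and a barrier is counted from the separated molecules. How high is the barrier in each member? Going from the methyl member to the trifluoromethyl member lowers the barrier in electronic energy above the separated molecules at ωB97M-V/def2-TZVP//B3LYP-D3(BJ)/def2-SVP in the gas phase by 2.6 kcal/mol, from 20.0 kcal/mol to 17.4 kcal/mol.

Now look inside the two transition states, and begin with the new bond at O2, the atom bonded to C8. Before you read any bond data, note that the bond orders are of Wiberg's kind, in the IAO basis, at B3LYP-D3(BJ)/def2-SVP. How long is O2-C4 in each member? O2-C4 at the transition state of the methyl member, 2.22 Å, is shorter than that bond at the transition state of the trifluoromethyl member, 2.28 Å. And what about the other new bond, at the far end of the molecule? C5-C6 at the transition state of the trifluoromethyl member, 2.04 Å, is shorter than that bond at the transition state of the methyl member, 2.09 Å.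

Which of the two bonds has come further within each member? At the transition state of the methyl member, O2-C4 is less advanced than C5-C6, and C5-C6 is further along than O2-C4 at the transition state of the trifluoromethyl member.

Where on the path do these saddle points stand? The transition state is early in both members. How far have the two bonds come on average? The mean share of their change in bond order that the two forming bonds have made at the transition state of the methyl member, 23%, and that at the transition state of the trifluoromethyl member, 24%, are about the same. And how evenly do they change? The synchronicity at the transition state of the trifluoromethyl member, 0.57, is smaller than that at the transition state of the methyl member, 0.67.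

Where does the step end? The reaction energy in electronic energy between the separate, relaxed molecules of the two sides at ωB97M-V/def2-TZVP//B3LYP-D3(BJ)/def2-SVP in the gas phase for the methyl member, -52.7 kcal/mol, and that for the trifluoromethyl member, -52.4 kcal/mol, are about the same.

One question remains for you: how does the pair of barriers look at the level used for the geometries? The barrier in electronic energy above the separated molecules at B3LYP-D3(BJ)/def2-SVP in the gas phase for the methyl member, 11.6 kcal/mol, is higher than that for the trifluoromethyl member, 9.3 kcal/mol.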